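Which groups sit at the reacting atoms of this step? The reaction as drawn is `CC[C:6](C)=[N+:1]=[N-:8].O=C[CH:4]=[CH2:5]>>CC[C@:6]1(C)[N:1]=[N:8][CH2:5][C@@H:4]1C=O`.

As drawn, from left to right, this step is a 1,3-dipolar cycloaddition of a diazo compound to an alkene.

What does the first molecule bring? The diazo compound `CC[C:6](C)=[N+:1]=[N-:8]` has its carbon end at C6, which carries a methyl group, an ethyl group and no hydrogen. C6 is double-bonded to N1, the central nitrogen, which bears the formal positive charge. The terminal nitrogen, N8, bears the formal negative charge.

What does the second molecule bring? The alkene `[CH2:5]=[CH:4]C=O` is propenal. Its carbon C4 carries the formyl group and one hydrogen, and its carbon C5 is a methylene end, double-bonded to C4.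

What stands on the other side? Two molecules have become the single molecule `CC[C@:6]1(C)[N:1]=[N:8][CH2:5][C@@H:4]1C=O`, a neutral compound with a five-membered ring made of C6, N1, N8, C5 and C4. The formal charges on N1 and N8 are gone.

Which bonds are new, and which are gone? C6-C4 forms, and N8-C5 forms. C6-N1 drops to a single bond, and C4-C5 drops to a single bond. As drawn, no pair of atoms loses its bond altogether.

What is new at the two carbons that bond to each other? C6 and C4 are stereocentres on the product side, each drawn with a defined configuration; neither is one on the reactant side.

A reaction energy here is the product side's energy less the reactant side's, taken between the separate, relaxed molecules of the two sides; the geometries, the harmonic frequencies and the energies all come from one level, B3LYP-D3(BJ)/def2-SVP in the gas phase; the class is one in which two molecules become one; free energies are for ideal gases at 298.15 K, each species at 1 atm. A correction of +19.1 kcal/mol leads from this step's reaction energy of -33.2 kcal/mol in electronic energy to -14.1 kcal/mol in free energy. +15.9 kcal/mol is the entropy term by itself: two freely moving molecules have become one, which trades translation and rotation for vibration; beside the entropy term stands +3.2 kcal/mol of zero-point energy and thermal enthalpy. Over 22,021 computed steps of every class in which two molecules become one (up to 28 non-hydrogen atoms), the corrections have their median at +18.1 kcal/mol; +16.1 kcal/mol to +19.7 kcal/mol holds four in five; where no class is known, add 18.1 kcal/mol to the electronic reaction energy and keep a margin of 2.0 kcal/mol. That margin comes from the classes counted, most of them cycloadditions, and does not hold for every class: many steps that join two molecules add only about 15 kcal/mol. In this one class 719 steps are counted: median correction +18.4 kcal/mol, four fifths of them between +17.2 kcal/mol and +19.5 kcal/mol; the step told here stands inside that range. With the class known, add 18.4 kcal/mol to a further step's electronic reaction energy to get the one in free energy, with a margin of 1.2 kcal/mol, that range's farthest reach from its median; what the margin covers is the correction's spread, not the error of a reaction energy. Worked on this step, the rule by the count of molecules gives -15.1 kcal/mol; computed: -14.1 kcal/mol; 1.0 kcal/mol apart, inside the count's margin of 2.0 kcal/mol. Worked with the class's median, -33.2 kcal/mol plus 18.4 kcal/mol comes to -14.8 kcal/mol, 0.7 kcal/mol from the computed -14.1 kcal/mol, inside the class's margin of 1.2 kcal/mol; here the class's rule comes nearer.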